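On seeing `C/[C:8]([CH3:2])=[C:6](\c1ccccc1F)[CH:1]=[O:5]>>C[C:8](=[CH2:2])/[C:6](c1ccccc1F)=[CH:1]\[OH:5]`, the forecaster thought of one hydrogen on the move. The step drawn here, read from left to right, is a [1,5] sigmatropic shift of hydrogen from a methyl group, cis to the carbonyl group, to the oxygen of an enone or enal, giving a dienol. What does the drawing itself settle? H2-C2 breaks and H2-O5 forms. C2-C8 and C6-C1 each rise to a double bond, while C8-C6 and C1-O5 each drop to a single bond. The drawing leaves the cost open, along with the place of the saddle point on the path.

The forecaster reasoned that the carbon-hydrogen bond was strong and unpolarized. It expected the methyl hydrogen to have to fold back over the carbonyl oxygen. That fold should fight with the fluorophenyl group on C6. The forecaster judged the dienol to be less stable than the conjugated aldehyde, because a carbon-oxygen double bond would be traded for a carbon-carbon double bond plus a hydroxyl group. The forecaster concluded that these costs would set the barrier. The forecaster reasoned that an uphill step should have a late transition state. It expected the carbon-hydrogen bond to be well stretched and the oxygen-hydrogen bond to be already fairly short.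

Each of these claims needs a number, and the height of the climb comes first. The level is ωB97M-V/def2-TZVP//B3LYP-D3(BJ)/def2-SVP in the gas phase, the energies are given in electronic energy and a barrier is counted from the minimum at the reactant end of the path, unless something else is named. The calculation gives a 28.7 kcal/mol barrier at ωB97M-V/def2-TZVP//B3LYP-D3(BJ)/def2-SVP in the gas phase, in electronic energy, above the minimum at the reactant end of the path. The blind forecast of 40.0 kcal/mol for the barrier in electronic energy above the minimum at the reactant end of the path at ωB97M-V/def2-TZVP//B3LYP-D3(BJ)/def2-SVP in the gas phase lies 11.3 kcal/mol over the calculated value. What of the overall balance of the step? It comes to an 8.3 kcal/mol reaction energy at ωB97M-V/def2-TZVP//B3LYP-D3(BJ)/def2-SVP in the gas phase, in electronic energy, between the minima at the two ends of the path.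

Where does the hydrogen stand at the saddle point? The carbon side needs a reference, and the reactant supplies H2-C2 at 1.10 Å at the reactant end of the path. The optimised saddle structure has H2-C2 at 1.39 Å at the transition state. The forecast of 1.38 Å for H2-C2 is 0.01 Å shorter than the calculated value and counts as a hit. On the oxygen side, the saddle structure has H2-O5 at 1.25 Å. The forecast of 1.28 Å for H2-O5 is 0.03 Å longer than the calculated value and counts as a hit. The finished hydroxyl group has H2-O5 at 0.98 Å at the product end of the path.

Lengths alone cannot say how far the electrons have gone, so bond orders and charges must be asked as well. Charges are IAO charges and bond orders are Wiberg bond orders in the IAO basis, at B3LYP-D3(BJ)/def2-SVP. The two bonds to the moving hydrogen show H2-C2 with a bond order of 0.44 at the transition state and H2-O5 with a bond order of 0.41. Along the chain of heavy atoms stand C2-C8 with a bond order of 1.38 and C8-C6 with a bond order of 1.30. Next to them come C6-C1 with a bond order of 1.37 and C1-O5 with a bond order of 1.44.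

Does charge move with the hydrogen? The atom itself carries 0.16 e on H2 at the reactant end of the path, then 0.27 e on H2 at the transition state. Its donor carbon has -0.39 e on C2 at the reactant end of the path, then -0.45 e on C2 at the transition state. Its receiving oxygen has -0.40 e on O5 at the reactant end of the path, then -0.41 e on O5 at the transition state.

How many stages does the path need? The path runs in one stage. How far along is each bond at the saddle point? H2-C2 has covered 55% of the way to its product bond order at the transition state. H2-O5 has covered 51% of the way to its product bond order. At the transition state, H2-C2 and H2-O5 are about equally far along. The two forming and breaking bonds have made 53% of their change in bond order on average at the transition state. Concerning the place of the saddle point on the path, the blind forecast that the transition state would be late does not hold: the transition state is central.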